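What happens when this nitrile sulfide meets bromoacetylene, and how high is the barrier?

Let's start from the drawing: `O=Cc1ccc([C:3]#[N+:4][S-:5])cc1.Br[C:1]#[CH:6]>>O=Cc1ccc(-[c:3]2[n:4][s:5][cH:6][c:1]2Br)cc1`. The one partner, `O=Cc1ccc([C:3]#[N+:4][S-:5])cc1`, holds a chain of three atoms: C3, N4 and S5. C3 is triple-bonded to N4 and carries an aryl ring, and that ring has a formyl group at the position opposite its link to C3. N4 bears a formal positive charge. S5, at the end of the chain, bears a formal negative charge and carries no other group.

The other partner, `[CH:6]#[C:1]Br`, is an alkyne with two different ends: C1 holds the bromine and C6 holds a hydrogen.

Now look at which atoms can meet. The chain has two ends, C3 and S5, and the alkyne has two ends, C1 and C6. When each end of the chain bonds to an end of the alkyne, a ring closes. The drawn product, `O=Cc1ccc(-c2nscc2Br)cc1`, is an isothiazole, a five-membered ring with nitrogen and sulfur side by side.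

Its labels tell us which way round the partners meet: C3 is bonded to C1, and S5 is bonded to C6. The carbon with the aryl ring therefore stands next to the carbon with the bromine, and the sulfur stands next to the carbon with the hydrogen. Two new bonds form, C3-C1 and S5-C6, and no atom leaves. The triple bonds of both partners are gone in the ring as drawn, and the product is drawn with no formal charges. The formyl group stands unchanged in the product, and the aryl ring stays attached to C3.

No structure was relaxed in a solvent: each number there rests on single points at the gas-phase geometries and is set against the gas phase; energies are electronic, at B3LYP-D3(BJ)/def2-SVP, the barrier counted from the complex of the two partners; 0.5 kcal/mol or less counts as about the same.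

For this step the calculation finds a barrier of 14.9 kcal/mol in the gas phase.

In acetonitrile the conductor-like model raises the barrier by 0.8 kcal/mol and SMD raises it by 0.5 kcal/mol: the second counts as about the same as in the gas phase.

The bromine stays on C1 in the product as drawn.

In toluene the conductor-like model raises the barrier by 0.4 kcal/mol and SMD raises it by 0.3 kcal/mol: both count as about the same as in the gas phase.

The hydrogen likewise stays on C6 in the product as drawn.

Acetonitrile and toluene leave the barrier about where the other does, 0.4 kcal/mol apart, both in the conductor-like model.

By charge is meant the IAO charge.

The labelled atoms are C3, which bears the aryl ring, N4 and S5 of the nitrile sulfide, and C1, which bears the bromine, and C6, which bears the hydrogen, of the alkyne; C3-C1 and S5-C6 form, while C3-N4 and C1-C6 each drop to a double bond.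

The labelled atoms bear about as much charge, whatever its sign, at the transition state as at the reactant end of the path.

Of every 100 steps computed alike whose labelled atoms bear about as much charge, signs aside, at the transition state, acetonitrile in the conductor-like model lowers the barrier in 46, leaves it about the same in 36 and raises it in 18: this step is one of the 18 with the higher barrier; in SMD acetonitrile leaves this step's barrier about the same.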